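`C[Si-:5](C)[S@@H+:8]CCc1ccccc1F`

I start with the drawing. Si5 carries two methyl groups and a formal negative charge. It is bonded to S8, which carries a formal positive charge. S8 also holds H8 and a two-carbon chain, and that chain ends in a six-membered aromatic ring with a fluorine on the ring carbon next to the point of attachment. Here is the step: `C[Si-:5](C)[S@@H+:8]CCc1ccccc1F>>C[SiH:5](C)[S:8]CCc1ccccc1F`. I read it off directly: Si5-H8 forms and S8-H8 breaks, and both formal charges are gone on the right. H8 is the one atom that moves. The step drawn here, read from left to right, is a shift of a hydrogen from sulfur to silicon in the Lewis adduct of a silylene with a single thiol molecule, the second half of the insertion into the S-H bond, computed in the gas phase.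

So what is open? How high is the climb from the adduct? How far does that number move from one kind of energy to the next? And how far from one level to the next?

I fix my convention now: unless something else is named, an energy here is an electronic energy at ωB97M-V/def2-TZVP on geometries from B3LYP-D3(BJ)/def2-SVP in the gas phase and a barrier is counted from the reactant at its lowest located minimum. On that footing the hydrogen shift has a 14.7 kcal/mol barrier in electronic energy above the reactant at its lowest located minimum at ωB97M-V/def2-TZVP//B3LYP-D3(BJ)/def2-SVP in the gas phase.

Now I bring in the vibrations. Zero-point energy is the vibrational energy a molecule keeps even in its lowest state. With this term the step has a 12.7 kcal/mol barrier in electronic energy with zero-point energy above the reactant at its lowest located minimum at ωB97M-V/def2-TZVP//B3LYP-D3(BJ)/def2-SVP in the gas phase. I also note the shift at the geometry's level: the barrier, counted from the reactant at its lowest located minimum, falls by 2.0 kcal/mol when electronic energy with zero-point energy takes the place of electronic energy at B3LYP-D3(BJ)/def2-SVP in the gas phase.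

I move one term further. Here the step has a 12.4 kcal/mol barrier in enthalpy above the reactant at its lowest located minimum at ωB97M-V/def2-TZVP//B3LYP-D3(BJ)/def2-SVP in the gas phase. I check the shift again: the barrier, counted from the reactant at its lowest located minimum, falls by 2.3 kcal/mol when enthalpy takes the place of electronic energy at B3LYP-D3(BJ)/def2-SVP in the gas phase.

I go one term further again. The step has a 13.0 kcal/mol barrier in free energy (harmonic, 1 atm) above the reactant at its lowest located minimum at ωB97M-V/def2-TZVP//B3LYP-D3(BJ)/def2-SVP in the gas phase. Once more I place the shift: the barrier, counted from the reactant at its lowest located minimum, falls by 1.7 kcal/mol when free energy (harmonic, 1 atm) takes the place of electronic energy at B3LYP-D3(BJ)/def2-SVP in the gas phase.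

What happens when I treat the low modes differently? The step has a 12.9 kcal/mol barrier in free energy (low modes after Grimme, 1 atm) above the reactant at its lowest located minimum at ωB97M-V/def2-TZVP//B3LYP-D3(BJ)/def2-SVP in the gas phase. In the same way, the barrier, counted from the reactant at its lowest located minimum, falls by 1.8 kcal/mol when free energy (low modes after Grimme, 1 atm) takes the place of electronic energy at B3LYP-D3(BJ)/def2-SVP in the gas phase.

The standard state is the last thing to change. I write down a 13.0 kcal/mol barrier in free energy (harmonic, 1 M) above the reactant at its lowest located minimum at ωB97M-V/def2-TZVP//B3LYP-D3(BJ)/def2-SVP in the gas phase. With the low-mode treatment I write down a 12.9 kcal/mol barrier in free energy (low modes after Grimme, 1 M) above the reactant at its lowest located minimum at ωB97M-V/def2-TZVP//B3LYP-D3(BJ)/def2-SVP in the gas phase.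

Now I keep the structures and change the method. On the geometries optimised at B3LYP-D3(BJ)/def2-SVP, the saddle point's and those of the minima on both sides, the barrier in electronic energy above the reactant at its lowest located minimum in the gas phase comes to 11.0 kcal/mol at B3LYP-D3(BJ)/def2-SVP, 11.7 kcal/mol at B3LYP-D3(BJ)/def2-TZVP, 15.1 kcal/mol at M06-2X/6-31G(d), 11.3 kcal/mol at PBE0-D3(BJ)/def2-TZVP and 14.7 kcal/mol at ωB97M-V/def2-TZVP.

I take each method in turn against the starting one. For the first, going from B3LYP-D3(BJ)/def2-SVP to B3LYP-D3(BJ)/def2-TZVP//B3LYP-D3(BJ)/def2-SVP, in electronic energy in the gas phase, moves the barrier, counted from the reactant at its lowest located minimum, by 0.7 kcal/mol: the two values count as about the same. For the second, going from B3LYP-D3(BJ)/def2-SVP to M06-2X/6-31G(d)//B3LYP-D3(BJ)/def2-SVP, in electronic energy in the gas phase, raises the barrier, counted from the reactant at its lowest located minimum, by 4.1 kcal/mol. For the third, going from B3LYP-D3(BJ)/def2-SVP to PBE0-D3(BJ)/def2-TZVP//B3LYP-D3(BJ)/def2-SVP, in electronic energy in the gas phase, moves the barrier, counted from the reactant at its lowest located minimum, by 0.3 kcal/mol: the two values count as about the same.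

Where does the step lead? It leads to `C[SiH:5](C)[S:8]CCc1ccccc1F`, with the former H8 now on Si5.

The path has a reaction energy that comes to -54.7 kcal/mol in electronic energy between the minima at the two ends of the path at B3LYP-D3(BJ)/def2-SVP in the gas phase.

The step shows a reaction energy that comes to -57.0 kcal/mol in electronic energy between the minima at the two ends of the path at ωB97M-V/def2-TZVP//B3LYP-D3(BJ)/def2-SVP in the gas phase.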